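`C[C@]12C[C@H]1[O:4][CH2:7]2`

The bonds to settle are C7-H7a, C7-H7b, H7a-H7b and O4-C7, in `C[C@]12C[C@H]1[O:4][CH2:7]2>>C[C@]12C[C@H]1[O+:4]=[C-:7]2.[H][H]`. Steps of two public data sets, computed anew, with the same pattern of forming, breaking and order-changing bonds between the same elements make up its class.

The reactant is a bicyclic ether, `C[C@@]12[CH2:7][O:4][C@@H]1C2`: a three-membered all-carbon ring and a four-membered ring containing oxygen share one carbon-carbon edge. The four-membered ring holds O4, C7 and the two shared carbons. One shared carbon carries a methyl group and is bonded to C7; the other carries one hydrogen and is bonded to O4. The third carbon of the three-membered ring is a methylene group. C7 is also a methylene carbon, bearing H7a and H7b, with O4 and the methyl-bearing ring carbon as its other two neighbours. O4 has two neighbours, C7 and the ring carbon that carries hydrogen, and bears no formal charge. One molecule reacts here, with no partner drawn.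

C7-H7a breaks. C7-H7b breaks. Both hydrogens come from the same carbon, and H7a-H7b forms in the same step. The products are a hydrogen molecule, `[H][H]`, and the bicyclic `C[C@@]12[C-:7]=[O+:4][C@@H]1C2`. In that bicycle O4-C7 rises to a double bond, O4 bears a formal positive charge, and C7 bears a formal negative charge and no hydrogen. Both rings of the skeleton remain as drawn. At the saddle point C7, H7a and H7b form a three-membered ring, and O4-C7 lies outside it.

Geometries from B3LYP-D3(BJ)/def2-SVP; on them electronic energies in the gas phase, barriers from the minimum at the reactant end of the path. Between B3LYP/def2-SVP and B3LYP-D3(BJ)/def2-SVP this step's barrier moves by -0.5 kcal/mol: from 89.8 kcal/mol to 89.3 kcal/mol. The 75 steps of its class computed alike show -0.7 kcal/mol in the median for that change, eight of ten between -0.9 kcal/mol and -0.5 kcal/mol: this step lies at the upper edge of that span. In eight of ten or more of these steps the class's median, added to the barrier at B3LYP/def2-SVP, gave the barrier at B3LYP-D3(BJ)/def2-SVP to within 0.2 kcal/mol: on a next step of the class computed alike allow for that much. This step's own sum, 89.1 kcal/mol, misses its barrier at B3LYP-D3(BJ)/def2-SVP by 0.2 kcal/mol: within the allowance; with nothing added the two barriers lie 0.5 kcal/mol apart; this step is itself among the 75 steps counted.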